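Which bond has to be made and which has to be broken in `C[C:3](=O)[O:8]/[CH:1]=[CH:6]\[CH:4]=[N:5]\C1CCC1>>C[C:3](=O)[N:5](C1CCC1)/[CH:4]=[CH:6]\[CH:1]=[O:8]`? You make N5-C3 and you break O8-C3. As drawn, from left to right, this step is a 1,5-shift of an acyl group from oxygen to nitrogen. What do you have on the left? An enol acetate that carries an imine at the other end of its chain, `C[C:3](=O)[O:8]/[CH:1]=[CH:6]\[CH:4]=[N:5]\C1CCC1`: O8 ties the acetyl carbon C3 to the vinyl carbon C1, C1 is double-bonded to C6, C6 is singly bonded to C4, and C4 is double-bonded to the imine nitrogen N5. And on the right? An amide, `C[C:3](=O)[N:5](/[CH:4]=[CH:6]\[CH:1]=[O:8])C1CCC1`, whose nitrogen N5 has taken up the acetyl group and whose chain ends in an aldehyde at C1. What has to happen along the chain between O8 and N5? C1-O8 rises to a double bond. C6-C1 drops to a single bond. C4-C6 rises to a double bond. N5-C4 drops to a single bond. What sits at the reacting atoms? C3 is the carbonyl carbon of the acetyl group and bears a methyl group, while N5 bears a cyclobutyl group. How many molecules do you count? One on the left and one on the right, and the two are isomers. The class is one in which one molecule becomes another; both reaction energies are differences between the reactant and the product, each at its lowest located minimum, product side less reactant side; a single level serves throughout, B3LYP-D3(BJ)/def2-SVP in the gas phase, for geometries and harmonic frequencies too. For this step the calculation gives a reaction energy of -4.3 kcal/mol in electronic energy and of -3.5 kcal/mol with zero-point energy: its correction is +0.8 kcal/mol. Every vibration keeps some energy even at absolute zero, its zero-point energy; no molecule is gained or lost here, so the correction reflects stiffer or softer vibrations, not more or fewer of them. Across all classes, over 14,077 computed steps in which one molecule becomes another (none larger than 26 non-hydrogen atoms), the median of the corrections is 0.0 kcal/mol and four in five fall between -0.9 kcal/mol and +1.8 kcal/mol; a step of an unknown class can go by its electronic reaction energy alone, give or take 1.8 kcal/mol. Within the class, over 156 counted steps, the correction has its median at +0.8 kcal/mol; +0.3 kcal/mol to +1.3 kcal/mol holds four of five; this step lies inside that range. To estimate the reaction energy with zero-point energy of a further step of this class, add 0.8 kcal/mol to its electronic reaction energy and allow 0.5 kcal/mol, as far as that range reaches from the median; the margins told here describe the correction's spread, not the reaction energy's accuracy. This step by the coarser rule: -4.3 kcal/mol unchanged, against -3.5 kcal/mol from the calculation, a gap of 0.8 kcal/mol, inside that rule's margin of 1.8 kcal/mol. The class's rule on this step: -4.3 kcal/mol plus 0.8 kcal/mol gives -3.5 kcal/mol, which is the computed value to the tenth; here the class's rule comes nearer.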